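`C/[CH:6]=[CH:10]/C.Clc1ccc([C:9](=[O:7])[O:1][OH:3])cc1`

Two methyl groups sit on the reacting double bond, one on C6 and one on C10. On the other molecule, O3 carries H3 and is bonded to O1. O1 sits on the carbonyl carbon C9, which also bears O7 and a benzene ring with a chlorine atom on it. The step as drawn is `C/[CH:6]=[CH:10]/C.Clc1ccc([C:9](=[O:7])[O:1][OH:3])cc1>>C[C@@H:6]1[C@@H:10](C)[O:3]1.Clc1ccc([C:9]([OH:7])=[O:1])cc1`

The step drawn here, read from left to right, is an epoxidation of an alkene by a peracid (the Prilezhaev reaction).

Which bonds have to change? C6-O3 forms and C10-O3 forms, so C6, C10 and O3 close a three-membered ring. C6-C10 drops to a single bond. O3-O1 breaks and O3-H3 breaks, while H3-O7 forms. C9-O7 drops to a single bond, and O1-C9 rises to a double bond. On the right stand the ring with its two methyl groups and the carboxylic acid, in which O1 is now the carbonyl oxygen on C9 and O7 carries the former H3.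

How high is the saddle point between these two ends? An energy needs a convention. Here energies are given in electronic energy at ωB97M-V/def2-TZVP//B3LYP-D3(BJ)/def2-SVP in the gas phase and a barrier is counted from the separated molecules, unless something else is named. Counted in this way, the calculation finds a 19.5 kcal/mol barrier in electronic energy above the separated molecules at ωB97M-V/def2-TZVP//B3LYP-D3(BJ)/def2-SVP in the gas phase.

From where else can that climb be counted? The climb to the same saddle point also comes out as a 24.2 kcal/mol barrier in electronic energy above the complex of the two partners at ωB97M-V/def2-TZVP//B3LYP-D3(BJ)/def2-SVP in the gas phase.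

How far apart do the two zeros lie? Counted from the complex of the two partners the barrier in electronic energy at B3LYP-D3(BJ)/def2-SVP in the gas phase is 6.7 kcal/mol higher than counted from the separated molecules. Keep basis-set superposition in mind: with a double-zeta basis, partners that sit close use each other's basis functions, so the complex and the saddle point both come out a few kcal/mol too low relative to the separated molecules.

What happens to the number when the geometries stay and the method of the energy changes? With the saddle point and the minima on both sides kept as optimised at B3LYP-D3(BJ)/def2-SVP, the barrier in electronic energy above the separated molecules in the gas phase comes to 9.1 kcal/mol at B3LYP-D3(BJ)/def2-SVP, 21.4 kcal/mol at M06-2X/6-311+G(d,p), 18.4 kcal/mol at ωB97X-D/def2-SVP and 19.5 kcal/mol at ωB97M-V/def2-TZVP.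

How far does each of these stand from the level that made the geometries? Set against B3LYP-D3(BJ)/def2-SVP, M06-2X/6-311+G(d,p)//B3LYP-D3(BJ)/def2-SVP raises the barrier, counted from the separated molecules, by 12.3 kcal/mol; both barriers are in electronic energy in the gas phase. Next, set against B3LYP-D3(BJ)/def2-SVP, ωB97X-D/def2-SVP//B3LYP-D3(BJ)/def2-SVP raises the barrier, counted from the separated molecules, by 9.3 kcal/mol; both barriers are in electronic energy in the gas phase.

Once O3 sits in the ring and the former H3 sits on O7, where does the step stand in energy? The step has a -58.4 kcal/mol reaction energy in electronic energy between the minima at the two ends of the path at ωB97M-V/def2-TZVP//B3LYP-D3(BJ)/def2-SVP in the gas phase. It also has a -58.4 kcal/mol reaction energy in electronic energy between the minima at the two ends of the path at B3LYP-D3(BJ)/def2-SVP in the gas phase.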